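`CN(C)C(=O)[C:7]1=[N:6][C@H:2](C)[CH2:8]1`

How much does the barrier for opening this ring depend on the level of theory?

Look at C8-C2, C8-C7, N6-C2 and C7-N6 in the labelled reaction: `CN(C)C(=O)[C:7]1=[N:6][C@H:2](C)[CH2:8]1>>CN(C)C(=O)[C:7](=[CH2:8])/[N:6]=[CH:2]\C`. The reactant is a four-membered ring of C2, N6, C7 and C8, with a methyl group on C2 and the dimethylamide group on C7. C8-C2 breaks, and that is the one bond lost outright. C8-C7 rises to a double bond, N6-C2 rises to a double bond, and C7-N6 drops to a single bond. The product is an open chain: C7 carries the dimethylamide group, the methylene end C8 and N6, and N6 is double-bonded to C2, which keeps its methyl group. As drawn, from left to right, this step is a four-electron ring opening of a 1-azetine.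

The saddle point and the minima on both sides were optimised at B3LYP-D3(BJ)/def2-SVP, and each other level here is a single point on those geometries. Three questions are open. How high is the barrier at each level? What reaction energy does each level give? How far does each barrier lie from the one at the geometry's own level?

For the energies, the level is B3LYP-D3(BJ)/def2-SVP in the gas phase and the energies are given in electronic energy, unless something else is named; a barrier is counted from the reactant at its lowest located minimum. The geometry's own level gives the ring opening a barrier of 38.2 kcal/mol in electronic energy above the reactant at its lowest located minimum at B3LYP-D3(BJ)/def2-SVP in the gas phase. Keeping the basis set and leaving out the dispersion term yields a barrier of 39.1 kcal/mol in electronic energy above the reactant at its lowest located minimum at B3LYP/def2-SVP//B3LYP-D3(BJ)/def2-SVP in the gas phase. Changing only the basis set yields a barrier of 38.4 kcal/mol in electronic energy above the reactant at its lowest located minimum at B3LYP-D3(BJ)/6-31G(d)//B3LYP-D3(BJ)/def2-SVP in the gas phase. The last single point brings in a new functional and a new basis set, and for this saddle point the calculation finds a barrier of 41.0 kcal/mol in electronic energy above the reactant at its lowest located minimum at ωB97M-V/def2-TZVP//B3LYP-D3(BJ)/def2-SVP in the gas phase.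

Now compare the open chain with the ring. In the same order of levels, the step starts with a reaction energy in electronic energy between the separate, relaxed molecules of the two sides at B3LYP-D3(BJ)/def2-SVP in the gas phase that comes to -3.5 kcal/mol. Leaving out the dispersion term, the step has a reaction energy in electronic energy between the separate, relaxed molecules of the two sides at B3LYP/def2-SVP//B3LYP-D3(BJ)/def2-SVP in the gas phase that comes to -2.0 kcal/mol. The change of basis set gives a reaction energy in electronic energy between the separate, relaxed molecules of the two sides at B3LYP-D3(BJ)/6-31G(d)//B3LYP-D3(BJ)/def2-SVP in the gas phase that comes to -2.5 kcal/mol. The last single point gives a reaction energy in electronic energy between the separate, relaxed molecules of the two sides at ωB97M-V/def2-TZVP//B3LYP-D3(BJ)/def2-SVP in the gas phase that comes to -1.1 kcal/mol.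

That leaves the third question, taken level by level in the same order. For the level that leaves out the dispersion term, in electronic energy in the gas phase, the change from B3LYP-D3(BJ)/def2-SVP to B3LYP/def2-SVP//B3LYP-D3(BJ)/def2-SVP moves the barrier, counted from the reactant at its lowest located minimum, by 0.9 kcal/mol, which counts as about the same. For the change of basis set, in electronic energy in the gas phase, the change from B3LYP-D3(BJ)/def2-SVP to B3LYP-D3(BJ)/6-31G(d)//B3LYP-D3(BJ)/def2-SVP moves the barrier, counted from the reactant at its lowest located minimum, by 0.3 kcal/mol, which counts as about the same. For the last single point, in electronic energy in the gas phase, the change from B3LYP-D3(BJ)/def2-SVP to ωB97M-V/def2-TZVP//B3LYP-D3(BJ)/def2-SVP raises the barrier, counted from the reactant at its lowest located minimum, by 2.8 kcal/mol.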